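Let us start at the board with what sits on the reacting atoms in `O=c1o[cH:7][c:6](C(F)(F)F)[cH:5][cH:8]1.CN(C)C(=O)[C:4]#[CH:9]>>CN(C)C(=O)[C:4]1=[CH:9][C@H:7]2OC(=O)[C@@H:8]1[CH:5]=[C:6]2C(F)(F)F`. In the ring, C7 carries the ring oxygen, C8 stands next to the ring carbonyl, and C6, between C7 and C5, carries the trifluoromethyl group. On the other partner, C4 carries the dimethylamide group and C9 is the terminal carbon with its hydrogen. The step drawn here, read from left to right, is a Diels-Alder reaction of a 2-pyrone with an alkyne. Two bonds form, C8-C4 and C7-C9, and C5-C6 rises to a double bond, while C4-C9 drops from a triple to a double bond and C5-C8 and C6-C7 drop to single bonds. We see the ring oxygen and the ring carbonyl still in place in the product, now as a bridge between C7 and C8.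

What would we say from the structures alone? The forecaster reasoned that the ring would pay for its lost delocalization. It expected that cost to be the main source of the barrier. The forecaster thought that the trifluoromethyl group and the dimethylamide group would deactivate both partners toward each other. That should raise the barrier through a mediocre orbital match. The forecaster judged that two new carbon-carbon bonds would outweigh the lost delocalization and the cost of the bridged product. It expected a step that releases energy on balance.

To put numbers on the board, the level is ωB97M-V/def2-TZVP//B3LYP-D3(BJ)/def2-SVP in the gas phase and the energies are given in electronic energy, unless something else is named; a barrier is counted from the separated molecules. The calculation arrives at a barrier in electronic energy above the separated molecules at ωB97M-V/def2-TZVP//B3LYP-D3(BJ)/def2-SVP in the gas phase that comes to 18.5 kcal/mol. The blind forecast of 26.0 kcal/mol for the barrier in electronic energy above the separated molecules at ωB97M-V/def2-TZVP//B3LYP-D3(BJ)/def2-SVP in the gas phase lies 7.5 kcal/mol over the calculated value.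

Now we walk through the kinds of energy for this one saddle point. With zero-point energy we have a barrier in electronic energy with zero-point energy above the separated molecules at ωB97M-V/def2-TZVP//B3LYP-D3(BJ)/def2-SVP in the gas phase that comes to 19.2 kcal/mol. Enthalpy gives a barrier in enthalpy above the separated molecules at ωB97M-V/def2-TZVP//B3LYP-D3(BJ)/def2-SVP in the gas phase that comes to 18.9 kcal/mol. The free energy of activation is the free energy of the saddle point minus the free energy of the starting state. Harmonic modes give a barrier in free energy (harmonic, 1 atm) above the separated molecules at ωB97M-V/def2-TZVP//B3LYP-D3(BJ)/def2-SVP in the gas phase that comes to 32.0 kcal/mol. The other standard state gives a barrier in free energy (harmonic, 1 M) above the separated molecules at ωB97M-V/def2-TZVP//B3LYP-D3(BJ)/def2-SVP in the gas phase that comes to 30.1 kcal/mol. Treating the low modes after Grimme, we write down a barrier in free energy (low modes after Grimme, 1 atm) above the separated molecules at ωB97M-V/def2-TZVP//B3LYP-D3(BJ)/def2-SVP in the gas phase that comes to 33.3 kcal/mol. With that treatment at the other standard state we write a barrier in free energy (low modes after Grimme, 1 M) above the separated molecules at ωB97M-V/def2-TZVP//B3LYP-D3(BJ)/def2-SVP in the gas phase that comes to 31.4 kcal/mol.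

Now we move the zero. The two partners also form a complex at the reactant end of the path, and from that minimum the calculation has a barrier in electronic energy above the complex of the two partners at ωB97M-V/def2-TZVP//B3LYP-D3(BJ)/def2-SVP in the gas phase that comes to 27.1 kcal/mol. Beside it stands a barrier in free energy (low modes after Grimme, 1 atm) above the complex of the two partners at ωB97M-V/def2-TZVP//B3LYP-D3(BJ)/def2-SVP in the gas phase that comes to 28.2 kcal/mol. Counted from the complex of the two partners the barrier in electronic energy at B3LYP-D3(BJ)/def2-SVP in the gas phase is 11.4 kcal/mol higher than counted from the separated molecules. Keep basis-set superposition in mind: with a double-zeta basis, partners that sit close use each other's basis functions, so the complex and the saddle point both come out a few kcal/mol too low relative to the separated molecules.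

Where does the step lead? The step ends with a reaction energy of -42.3 kcal/mol in electronic energy between the separate, relaxed molecules of the two sides at ωB97M-V/def2-TZVP//B3LYP-D3(BJ)/def2-SVP in the gas phase. The path has a reaction energy of -33.0 kcal/mol in electronic energy between the minima at the two ends of the path at ωB97M-V/def2-TZVP//B3LYP-D3(BJ)/def2-SVP in the gas phase. The same path has a reaction energy of -28.4 kcal/mol in electronic energy between the minima at the two ends of the path at B3LYP-D3(BJ)/def2-SVP in the gas phase. On the energy of the whole step, the blind forecast of -21.0 kcal/mol for the reaction energy in electronic energy between the separate, relaxed molecules of the two sides at ωB97M-V/def2-TZVP//B3LYP-D3(BJ)/def2-SVP in the gas phase lies 21.3 kcal/mol over the calculated value.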